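How high is the barrier when a hydrogen on cobalt passes to a bound alkene, and does the step run downhill? The drawing gives the connections first: `[CoH:6]<-1(<-[C-]#[O+])(<-[CH2:1]=[CH:5]1Cn1c(=O)c2n(C)c(-c3ccccc3)nc2n(c1=O)C)(<-[P:3](c1ccccc1)(c1ccccc1)c1ccccc1)<-[C-:4]#[O+]>>[Co:6](<-[P:3](c1ccccc1)(c1ccccc1)c1ccccc1)(<-[C-:4]#[O+])([CH2:1][CH2:5]Cn1c(c2c(n(C)c1=O)nc(n2C)-c1ccccc1)=O)<-[C-]#[O+]`. Here cobalt carries a hydride, H6, and holds an alkene side-on through C1 and C5. C1 is the terminal carbon, and C5 carries a methylene link to a ring nitrogen of a xanthine, which bears a phenyl group and two methyl groups. The step is a hydride shift from cobalt to the inner carbon of a bound alkene. The ligands on Co6 at the start include triphenylphosphine and two carbon monoxide ligands. Both geometries and energies were produced by a neural network potential, OrbMol v2; OrbMol v2 was fitted to ωB97M-V/def2-TZVPD, and a small network trained at that level on like steps corrected energies and geometries alike. In the end drawing, cobalt holds C1 by a single bond and the former H6 sits on C5, which leaves an alkyl ligand on the metal. C5-H6 forms, and Co6-H6 and Co6-C5 pass into an agostic contact.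

The drawing leaves several matters open. Does the metal let go of H6 and C5 at the end? Though it is not drawn, at the end H6 and C5 are still held by Co6, an agostic contact. How does the alkene sit at the start? The alkene starts lined up with the bond from Co6 to H6. Which ligand stands opposite the hydride, and does it stay there? At the start P3 stands opposite H6 on Co6, and at the end it still stands opposite H6. Which spin state applies? The complex was computed as a singlet at all three points.

The hydrogen transfer itself reads from two lengths. Co6-H6 goes from 1.47 Å through 1.49 Å at the saddle point to 1.61 Å. C5-H6 goes from 1.63 Å at the saddle to 1.24 Å in the product form. The metal's contact with the inner carbon comes next. At the transition state Co6-C5 measures 2.13 Å; it is 2.20 Å in the reactant form and 2.14 Å in the product form. The alkene turns into an alkyl chain along its own carbons. C5-C1 is 1.37 Å in the reactant form, 1.40 Å at the saddle point and 1.47 Å in the product form. The terminal carbon stays on cobalt throughout. Co6-C1 is 2.07 Å in the transition state and 1.98 Å in the product form. The angle C1-Co6-H6 is 88° at the saddle point. Among the spectator ligands, the phosphine and one carbonyl give these values. At the transition state Co6-P3 measures 2.18 Å; it is 2.20 Å in the reactant form and 2.14 Å in the product form. In the reactant form Co6-C4 is 1.77 Å, at the saddle point 1.80 Å, in the product form 1.82 Å.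

Gas-phase electronic energy is meant, counted from the starting minimum. The path holds a climb of 2.8 kcal/mol to the saddle point and 4.0 kcal/mol for the reverse step. The path was followed from one initial conformer. The step ends 1.2 kcal/mol below its start. In one direction, forward or back, the barrier lies near the method's error. Zero-point energy is not part of the electronic energies, while a hydrogen moves in this step. Forms with the ligands rearranged were not computed. Just this one step of the cycle was calculated. No other reactive group of the molecule was tested. The calculation did not choose which carbon ends on cobalt; the drawing set it.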